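In `CC(=O)N(C)[C:8](/[CH:5]=[N:7]/C)=[N+:9]=[N-:3]>>CC(=O)N(C)[c:8]1[cH:5][n:7](C)[n:3][n:9]1`, the carbon C8 carries three groups: the diazo group, with N9 bonded to C8 and N3 at its end; an amide nitrogen bearing a methyl and an acetyl group; and C5. C5 carries one hydrogen and a double bond to N7, and N7 bears a methyl group. The atoms N3, N9, C8, C5 and N7 form an open chain, and the new N7-N3 bond joins its two ends. The ring of the product has five atoms. The step drawn here, read from left to right, is a ring closure of an alpha-diazoimine to a 1,2,3-triazole.

The forecaster reasoned that the lone pair of N7 would attack N3 once the chain had folded about C5-C8. It expected the main cost to be that rotation, the bending of the diazo unit and the approach of N7 to N3. It reasoned that the carbonyl on the amide nitrogen should stabilise the open form and raise the barrier. The forecaster judged that geometric cost, and no difficult reorganisation of bonds, would set the barrier. The forecaster expected the product side to lie downhill, on account of the lost instability of the diazo group and the aromatic ring gained.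

The question now is how high the climb to the saddle point goes, and how that height is to be counted. What follows is electronic energy at ωB97M-V/def2-TZVP on geometries from B3LYP-D3(BJ)/def2-SVP in the gas phase wherever nothing else is named, with each barrier counted from the reactant at its lowest located minimum. For this closure the calculation arrives at a barrier in electronic energy above the reactant at its lowest located minimum at ωB97M-V/def2-TZVP//B3LYP-D3(BJ)/def2-SVP in the gas phase that comes to 7.9 kcal/mol. The blind forecast of 14.0 kcal/mol for the barrier in electronic energy above the reactant at its lowest located minimum at ωB97M-V/def2-TZVP//B3LYP-D3(BJ)/def2-SVP in the gas phase came out 6.1 kcal/mol too high.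

The same structures can be taken through other levels. With the saddle point and the minima on both sides kept as optimised at B3LYP-D3(BJ)/def2-SVP, the barrier in electronic energy above the reactant at its lowest located minimum in the gas phase comes to 7.0 kcal/mol at B3LYP-D3(BJ)/def2-SVP, 6.4 kcal/mol at B3LYP/6-31G(d), 6.6 kcal/mol at B3LYP-D3(BJ)/6-31G(d) and 7.9 kcal/mol at ωB97M-V/def2-TZVP. Two of these entries can be read against the level of the geometry itself. Going from B3LYP-D3(BJ)/def2-SVP to B3LYP/6-31G(d)//B3LYP-D3(BJ)/def2-SVP, in electronic energy in the gas phase, moves the barrier, counted from the reactant at its lowest located minimum, by 0.6 kcal/mol, which counts as about the same. In the second comparison, going from B3LYP-D3(BJ)/def2-SVP to B3LYP-D3(BJ)/6-31G(d)//B3LYP-D3(BJ)/def2-SVP, in electronic energy in the gas phase, moves the barrier, counted from the reactant at its lowest located minimum, by 0.3 kcal/mol, which counts as about the same.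

What remains is where the step leads. The path closes with a reaction energy of -29.1 kcal/mol in electronic energy between the minima at the two ends of the path at ωB97M-V/def2-TZVP//B3LYP-D3(BJ)/def2-SVP in the gas phase. Beside it stands a reaction energy of -26.1 kcal/mol in electronic energy between the minima at the two ends of the path at B3LYP-D3(BJ)/def2-SVP in the gas phase. The calculation further records a reaction energy of -32.1 kcal/mol in electronic energy between the separate, relaxed molecules of the two sides at ωB97M-V/def2-TZVP//B3LYP-D3(BJ)/def2-SVP in the gas phase. The blind forecast of -33.0 kcal/mol for the reaction energy in electronic energy between the separate, relaxed molecules of the two sides at ωB97M-V/def2-TZVP//B3LYP-D3(BJ)/def2-SVP in the gas phase came out 0.9 kcal/mol too low, which counts as a hit.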